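The bonds that have to be made and broken run between the named atoms of the reaction `CC(C)(F)[C:2]#[CH:1].C1CO[BH:3]O1>>CC(C)(F)/[CH:2]=[CH:1]/[B:3]1OCCO1`. As drawn, from left to right, this step is a hydroboration of an alkyne by a free monomeric borane, boron and hydrogen adding to one side over four centres. C1-B3 and C2-H3 form, and B3-H3 breaks. The alkyne `[CH:1]#[C:2]C(C)(C)F` ends in C1, which bears one hydrogen and is triply bonded to C2. C2 carries one further substituent, a saturated carbon bearing one fluorine and two methyl groups. The borane `[BH:3]1OCCO1` is a five-membered ring of boron, two oxygen atoms and two methylene groups, with both oxygen atoms bonded to boron and the two methylene carbons bonded to each other. B3 has three neighbours, the two ring oxygen atoms and H3, and bears no formal charge. In the product `CC(C)(F)/[CH:2]=[CH:1]/[B:3]1OCCO1`, C1-C2 is a double bond. C1 bears the boron ring and its own hydrogen, and C2 bears the former H3 and the fluorine-bearing carbon. These two groups, the boron ring and the fluorine-bearing carbon, are drawn trans across the double bond. In this class two molecules meet at the saddle point; level, geometries and harmonic frequencies: B3LYP-D3(BJ)/def2-SVP; ideal gases, 298.15 K, 1 atm each; barriers count from the separated molecules. To the electronic barrier are added the changes in zero-point energy and thermal enthalpy and the entropy term, which is minus the temperature times the change in entropy. In electronic energy the barrier is 31.5 kcal/mol, in free energy 43.5 kcal/mol: this step's correction comes to +12.0 kcal/mol. +12.6 kcal/mol is the entropy term by itself: where two molecules moved and turned freely, one unit does so at the saddle point, and the rest has become vibration. With 126 of the class's steps counted the median correction is +12.8 kcal/mol; four in five range from +11.2 kcal/mol to +14.2 kcal/mol; the step told here lies inside that range. With only the electronic barrier of a further step in hand: add 12.8 kcal/mol, keep 1.6 kcal/mol as margin; at least four of five counted steps lay inside. Tried on this step: 31.5 kcal/mol and 12.8 kcal/mol add up to 44.3 kcal/mol; the calculation gives 43.5 kcal/mol: 0.8 kcal/mol off, inside the margin.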